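`C[C:7](C)=[CH2:9].CN(N)[CH:4](C)[NH2:1]`

On C4 sit a methyl group, the hydrogen H4, the nitrogen N1 with its two hydrogens, and a second nitrogen that bears a methyl group and an amino group. On C7 sit two methyl groups, and C7 is doubly bonded to C9, a methylene end. The reaction as drawn is `C[C:7](C)=[CH2:9].CN(N)[CH:4](C)[NH2:1]>>[H]/[N:1]=[C:4](\C)N(C)N.C[CH:7](C)[CH3:9]`.

Two bonds form, C7-H4 and C9-H1, and two break, H4-C4 and H1-N1. C4-N1 rises to a double bond and C7-C9 drops to a single bond. At the transition state the reacting atoms form a ring of six atoms.

What should happen from these structures? The forecaster reasoned that nothing ionic would separate and that no intermediate could sit on the path. It expected a path with a single stage. The forecaster reasoned that the two nitrogens on C4 should send H4 toward C7 in a hydride-like shift. It argued that C7 would carry positive charge best as the tertiary centre of the alkene. It expected N1 to be less willing to release H1, so C7-H4 should change before H1-N1. It reasoned that the cyclic arrangement would demand distortion of both partners. It expected a barrier typical of thermal double hydrogen transfers to an unactivated alkene. The forecaster also expected a transition state close to midway.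

Unless something else is named, an energy here is an electronic energy at B3LYP-D3(BJ)/def2-SVP in the gas phase, and a barrier is counted from the complex of the two partners. By bond order is meant the Wiberg bond order in the IAO basis, by charge the IAO charge. The atoms to watch along the path are H4 and H1, with their bonds to C4, N1, C7 and C9. 3% into the stretch of the path in which the bonds change, the electronic energy at B3LYP-D3(BJ)/def2-SVP in the gas phase stands at 15.0 kcal/mol above the complex of the two partners; C7-H4 is 1.81 Å long (bond order 0.07), C9-H1 is 1.96 Å long (0.05), H4-C4 is 1.11 Å long (0.85), H1-N1 is 1.03 Å long (0.87).

How high does the path reach? The calculation gives a barrier of 35.3 kcal/mol in electronic energy above the complex of the two partners at B3LYP-D3(BJ)/def2-SVP in the gas phase. Beside it stands a barrier of 45.7 kcal/mol in electronic energy above the complex of the two partners at ωB97M-V/def2-TZVP//B3LYP-D3(BJ)/def2-SVP in the gas phase. The blind forecast of 31.0 kcal/mol for the barrier in electronic energy above the complex of the two partners at B3LYP-D3(BJ)/def2-SVP in the gas phase came out 4.3 kcal/mol too low.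

Where does the transition state lie? The transition state lies at 47% of the stretch of the path in which the bonds change. The blind forecast that the transition state would be central holds: judged by how far the bond changes have come, the transition state is central. On the count of stages, the forecast that the path would run in one stage holds: the path has a single stage.

Which of C7-H4 and H1-N1 stands further along at the transition state? At the transition state, C7-H4 is further along than H1-N1. Across the path, C7-H4 is half changed at 45% of the stretch of the path in which the bonds change, and H1-N1 is half changed at 54% of that stretch. Concerning their sequence, the blind forecast that C7-H4 would change before H1-N1 along the path has the numbers leaning in its favour: they put C7-H4 ahead, though not by enough on every measure for a firm call.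

The atoms to look at next are again H4 and H1, now with C7 and C9 in view. 48% into the stretch of the path in which the bonds change, the electronic energy at B3LYP-D3(BJ)/def2-SVP in the gas phase stands at 34.9 kcal/mol above the complex of the two partners; C7-H4 is 1.29 Å long (bond order 0.55), C9-H1 is 1.53 Å long (0.35), H4-C4 is 1.46 Å long (0.36), H1-N1 is 1.19 Å long (0.58).

At 48% of that stretch the path is not yet at its end: the energy there lies 55.0 kcal/mol above the minimum at the product end of the path. The step as a whole has a reaction energy of -20.1 kcal/mol in electronic energy between the minima at the two ends of the path at B3LYP-D3(BJ)/def2-SVP in the gas phase.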